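`CC/[N:4]=[C:5](\C)[N:7](C1CC1)[C:6](C)=O>>CC[N:4](/[C:5](C)=[N:7]/C1CC1)[C:6](C)=O`

`CC/[N:4]=[C:5](\C)[N:7](c1ccoc1)[C:6](C)=O>>CC[N:4](/[C:5](C)=[N:7]/c1ccoc1)[C:6](C)=O`

As drawn, from left to right, either reaction is a 1,3-shift of an acyl group between the two nitrogens of an amidine.

The single change between the two structures is the group on N7, an atom that loses a bond in the reaction: the cyclopropyl member carries a cyclopropyl group there, and the 3-furyl member carries a 3-furyl group. The cyclopropyl group is a saturated ring of three carbon atoms. The 3-furyl group is a five-membered ring of four carbon atoms and one oxygen atom, attached through a ring carbon that is one atom removed from the oxygen. The rest of the two reactants is the same. Besides the changed group, N7 bears an acetyl group, whose carbonyl carbon is C6, and it is bonded to C5. C5 carries a methyl group and is double-bonded to N4, which bears an ethyl group. In both reactions, C6-N4 forms and C6-N7 breaks, while N7-C5 rises to a double bond and C5-N4 drops to a single bond. Each product is again an amidine: N4 now bears the ethyl and acetyl groups, and the doubly bonded N7 bears the cyclopropyl or 3-furyl group.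

Each structure is optimised at B3LYP-D3(BJ)/def2-SVP, and the harmonic frequencies are computed on it at the same level; the numbers compared are barriers at B3LYP-D3(BJ)/def2-SVP in the gas phase; the zero of both barriers is the reactant at its lowest located minimum; no lower barrier is named where the two lie within 1.0 kcal/mol; a free energy here means 298.15 K and an ideal gas at 1 atm for every molecule.

In electronic energy one finds a barrier of 29.9 kcal/mol for the cyclopropyl member and of 25.1 kcal/mol for the 3-furyl member, a gap of 4.8 kcal/mol with the 3-furyl member as the lower.

For the cyclopropyl member the barrier in free energy is 28.0 kcal/mol, for the 3-furyl member it is 23.8 kcal/mol; the gap is 4.2 kcal/mol, and the lower barrier is the 3-furyl member's.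

Between electronic energy and free energy the two barriers move by -1.9 kcal/mol (the cyclopropyl member) and -1.3 kcal/mol (the 3-furyl member); with its sign, as the 3-furyl member's barrier less the cyclopropyl member's, the gap reads -4.8 kcal/mol and then -4.2 kcal/mol: a move of 0.6 kcal/mol.

Across 73 counted pairs of 67 reactions in this class, the same change of the kind of energy moves a barrier by 1.5 kcal/mol in the median and a pair's gap by 0.6 kcal/mol, sizes without sign; eight of ten gaps move by 1.0 kcal/mol or less; counted over the 50 pairs whose gap is called in electronic energy: the same order in free energy in 47, the other order in none, too close to call in 3; this pair is among those counted.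

Where a further pair of the class comes in, the gap in electronic energy stands for the gap in free energy, give or take 1.0 kcal/mol in eight cases of ten; a barrier by itself moves by 1.5 kcal/mol in the median, at least twice as far as a gap (0.6 kcal/mol); none of these numbers says how accurate the harmonic treatment is.

With 0.6 kcal/mol, the move of this pair's gap lies within the allowance of 1.0 kcal/mol; the order of the two holds, with the 3-furyl member the lower in electronic energy as in free energy.

How often such an estimate holds was counted on some computed cases of the class; for further cases it may hold less often.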